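When `N#CC#[N+][O-]` meets `CC1=CCCCC1=O`, which end of the dipole goes to which alkene carbon, and how high is the barrier each way?

Let us start with what the drawings show. In `N#C[C:7]#[N+:3][O-:6]` the carbon C7 carries a cyano group and is triply bonded to N3, and N3 carries O6, with a formal positive charge on N3 and a formal negative charge on O6. In `C[C:1]1=[CH:5]CCCC1=O` the double bond runs between C1 and C5. C1 carries a methyl group and is also joined to the ketone carbon of the six-membered ring. C5 carries one hydrogen and is joined to a ring methylene. So the two alkene ends are different, and the pair can line up in two ways.

Path 1 joins C7 to C1 and O6 to C5: `N#C[C:7]#[N+:3][O-:6].C[C:1]1=[CH:5]CCCC1=O>>C[C@:1]12C(=O)CCC[C@H:5]1[O:6][N:3]=[C:7]2C#N`. Path 2 joins C7 to C5 and O6 to C1: `N#C[C:7]#[N+:3][O-:6].C[C:1]1=[CH:5]CCCC1=O>>C[C@@:1]12C(=O)CCC[C@@H:5]1[C:7](C#N)=[N:3][O:6]2`. Each way, C1-C5 drops to a single bond, C7-N3 drops to a double bond, and a new ring of five atoms appears, fused to the six-membered ring. The two products part company at C1. On path 1 it ends up holding the methyl group, the ketone carbon, C5 and C7. On path 2 it ends up holding the methyl group, the ketone carbon, C5 and O6.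

What would one say from these drawings alone? The forecaster reasoned that C7 would be sensitive to the groups on its partner. The forecaster argued that C7 would pay a penalty on bonding to a carbon with a methyl group and a carbonyl carbon. On path 2 C7 would bond to the lightly substituted C5, and the small oxygen would take C1. The forecaster thought that the cyano group would steer C7 toward the beta carbon C5. The forecaster expected that path 2 would have the lower barrier.

In what follows, the level is ωB97M-V/def2-TZVP//B3LYP-D3(BJ)/def2-SVP in the gas phase and the energies are given in electronic energy, unless something else is named; a barrier is counted from the separated molecules. For the two barriers, the blind forecast that path 2 would have the lower barrier does not hold: the barrier in electronic energy above the separated molecules at ωB97M-V/def2-TZVP//B3LYP-D3(BJ)/def2-SVP in the gas phase on path 1, 12.7 kcal/mol, and that on path 2, 12.1 kcal/mol, are about the same.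

Now let us look at the saddle points themselves. In each of them the reacting atoms form a ring of five atoms. For the numbers ahead, by bond order is meant the Wiberg bond order in the IAO basis, by charge the IAO charge, at B3LYP-D3(BJ)/def2-SVP. With C7 going to the methyl-bearing carbon, the optimised structure has C7-C1 at 2.26 Å and O6-C5 at 2.30 Å at the transition state of path 1. The other regiochemistry shows C7-C5 at 2.19 Å and O6-C1 at 2.49 Å at the transition state of path 2. The transition state is early in both paths.

Back to your question, then, and to the two barriers as a pair. Set side by side, the barrier in electronic energy above the separated molecules at ωB97M-V/def2-TZVP//B3LYP-D3(BJ)/def2-SVP in the gas phase of path 2 and that of path 1 lie 0.6 kcal/mol apart, which counts as about the same. On which way round the addition goes, path 2 and path 1 lie too close to name a winner.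

The two products are the next thing to compare. For the overall change, the reaction energy in electronic energy between the separate, relaxed molecules of the two sides at ωB97M-V/def2-TZVP//B3LYP-D3(BJ)/def2-SVP in the gas phase on path 1, -47.6 kcal/mol, and that on path 2, -48.6 kcal/mol, are about the same.

Charges come next. Across the three-atom unit, the two paths are about the same in the charge on C7 and the charge on O6, all at the transition state. The alkene carbons are worth reading one by one, with C1 with a charge of -0.05 e at the transition state of path 1 beside C5 with a charge of -0.06 e. Across the fork stand C5 with a charge of -0.12 e at the transition state of path 2 and C1 with a charge of 0.01 e.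

One more pair of barriers belongs here: the barrier in electronic energy above the separated molecules at B3LYP-D3(BJ)/def2-SVP in the gas phase on path 1, 9.4 kcal/mol, is higher than that on path 2, 8.2 kcal/mol.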